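Which bonds have to be made and broken, and between which atoms, when the two molecules in `c1cc([C:8]([CH:5]=[C:10]=[O:9])=[O:3])co1.C[C:2]#[CH:4]>>C[c:2]1[o:3][c:8](-c2ccoc2)[cH:5][c:10](=[O:9])[cH:4]1` react?

As drawn, from left to right, this step is a [4+2] cycloaddition of an alpha-oxoketene with an alkyne to a 4H-pyran-4-one.

Two bonds form, O3-C2 and C10-C4, and no bond breaks outright; the other changes are changes of bond order. Take the two molecules in turn. The alpha-oxoketene `c1cc([C:8]([CH:5]=[C:10]=[O:9])=[O:3])co1` has a ketone group, with C8 double-bonded to O3, and C8 is joined by a single bond to C5. C5 bears one hydrogen and is double-bonded to C10, and C10 is double-bonded to O9, which completes the ketene group. The remaining substituent on C8 is a furan ring, joined through a ring carbon that has one further carbon between it and the ring oxygen. O3 and C10 are the two ends of the chain O3, C8, C5, C10.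

The alkyne `C[C:2]#[CH:4]` has a triple bond between C2 and C4. C2 bears the methyl group and C4 bears one hydrogen. The two ends of the chain meet the two alkyne carbons in one definite way: O3 bonds to the methyl-bearing C2, and C10 bonds to the hydrogen-bearing C4.

Within the chain, O3-C8 drops to a single bond, C8-C5 rises to a double bond, and C5-C10 drops to a single bond. C2-C4 drops from a triple to a double bond. The furan ring and the methyl group take part in none of these changes.

What is new in `C[c:2]1[o:3][c:8](-c2ccoc2)[cH:5][c:10](=[O:9])[cH:4]1` is a six-membered ring of one oxygen and five carbons, closed by O3-C2 and C10-C4. In it C2 bears the methyl group, C8 the furan ring, C10 the exocyclic oxygen O9, and C4 and C5 one hydrogen each.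

In this class two molecules meet at the saddle point; level, geometries and harmonic frequencies: B3LYP-D3(BJ)/def2-SVP, gas phase; both barriers count from the separated molecules. The energy that vibrations keep at absolute zero, the zero-point energy, differs between starting point and saddle point: that difference is added. A correction of +1.0 kcal/mol leads from 12.1 kcal/mol in electronic energy to 13.1 kcal/mol with zero-point energy. In the 239 reactions counted for this class the median correction is +1.0 kcal/mol, four in five from +0.7 kcal/mol to +1.3 kcal/mol. What to try on a further reaction of the class: add 1.0 kcal/mol, allow a margin of 0.3 kcal/mol; at least four cases in five stayed inside that. Here: 12.1 kcal/mol plus 1.0 kcal/mol makes 13.1 kcal/mol, against 13.1 kcal/mol computed: 0.0 kcal/mol apart, inside the margin.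

How often such an estimate holds was counted on some computed cases of the class; for further cases it may hold less often.

With the geometries unchanged, a better level, ωB97M-V/def2-TZVP, gives this step an electronic barrier of 20.0 kcal/mol.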